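`C[N+:3](C)([O-:9])[CH2:8]/[CH:6]=[CH:1]/C=O`

Reading the drawing first, for later me: two methyl groups and O9 sit on N3, and an aldehyde group sits on C1: `C[N+:3](C)([O-:9])[CH2:8]/[CH:6]=[CH:1]/C=O>>C[N:3](C)[O:9][C@H:1](C=O)[CH:6]=[CH2:8]`. As drawn, from left to right, this step is a [2,3]-Meisenheimer rearrangement of an allylic amine oxide. In the reactant, N3 has a formal plus charge and O9 a formal minus charge. N3 is bonded to the methylene carbon C8, C8 is bonded to C6, and C6 is double-bonded to C1, which carries one hydrogen. Two drawn bonds change as sigma bonds: C8-N3 breaks and C1-O9 forms. In the same step, C1-C6 drops to a single bond and C6-C8 rises to a double bond. New in the product `[CH2:8]=[CH:6][C@@H:1](C=O)[O:9][N:3](C)C`: C1 is a stereocentre bearing O9, N3 and O9 carry no formal charge, and C8 is a terminal methylene end.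

Harmonic frequencies, geometries and energies all come from B3LYP-D3(BJ)/def2-SVP; an ideal gas, 1 atm, 298.15 K; both barriers are heights above the reactant at its lowest located minimum; throughout this class one molecule passes through the saddle point. A free energy of activation holds more than the electronic barrier: the changes in zero-point energy and thermal enthalpy, and the entropy change times minus the temperature. This step's correction, -1.2 kcal/mol, is the barrier in free energy, 9.3 kcal/mol, less the electronic barrier, 10.5 kcal/mol. 91 steps of the class are counted: their median correction is -1.2 kcal/mol, and four of five run from -2.1 kcal/mol to -0.3 kcal/mol; this step's correction lies inside that range. For a further step of the class: its electronic barrier less 1.2 kcal/mol, margin 0.9 kcal/mol: enough in at least four of five counted steps. Here: 9.3 kcal/mol with the median correction, 9.3 kcal/mol by the calculation: 0.0 kcal/mol apart, inside the margin. This step's electronic barrier is better taken from ωB97M-V/def2-TZVP, which on the same geometries gives 24.4 kcal/mol.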